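`C[C-:5](C)[N+:2]#[C:3]C1CC1.N#CC[N:8]=[CH2:4]`

When the group on C3 changes, which other quantity changes along with the barrier?

I start with one member, the cyclopropyl one, and I read it as drawn: `C[C-:5](C)[N+:2]#[C:3]C1CC1.N#CC[N:8]=[CH2:4]>>C[C:5]1(C)[N:2]=[C:3](C2CC2)[CH2:4][N:8]1CC#N`. Two molecules go in. One is `C[C-:5](C)[N+:2]#[C:3]C1CC1`. I walk along its reacting chain: C3, then N2, then C5. N2 carries the positive charge. C5 carries the negative charge and two methyl groups. C3 carries the cyclopropyl ring. The other molecule is `N#CC[N:8]=[CH2:4]`. Its methylene carbon C4 is doubly bonded to N8, and N8 carries a side chain that ends in the cyano group.

Now the product: `C[C:5]1(C)[N:2]=[C:3](C2CC2)[CH2:4][N:8]1CC#N`. I find C4 bonded to C3. I find N8 bonded to C5. So two bonds form, C3-C4 and C5-N8, and both belong to the same step. C4-N8 drops to a single bond, and N2-C3 drops from a triple to a double bond. I count around the new ring of the product and get five atoms, two of them nitrogen. Three ring atoms come from one molecule and two from the other. The formal charges are gone from the drawing.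

What differs from member to member? I lay the other three reactants beside the first: `[CH:3]#[N+:2][C-:5](C)C` for the hydrogen member, `C[C:3]#[N+:2][C-:5](C)C` for the methyl member, `CC[C:3]#[N+:2][C-:5](C)C` for the ethyl member. The molecule with the cyano group is the same in all four. The two methyl groups on C5 are the same too. One place varies, and that place is C3. C3 is itself a reacting atom, the one that bonds to C4. The varied group is attached directly to it, at the opposite end of the chain from C5.

I sort the members by what is attached. The hydrogen member stands alone: C3 carries a hydrogen and no carbon group. The other three put a carbon on C3. Among these, methyl stops at that carbon, ethyl continues with a second carbon, and cyclopropyl ties its carbons into a ring of three atoms. That gives me a group of one and a group of three, and inside the three, two open chains and one ring.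

Three questions are open now. How high is the saddle point for each member? Does the hydrogen member part from the other three? Does the ring part from the open chains?

I need energies now, and I fix how to read them: unless the sentence names something else, read every energy as electronic energy at ωB97M-V/def2-TZVP on geometries from B3LYP-D3(BJ)/def2-SVP in the gas phase and every barrier as measured from the separated molecules. For the four saddle points, the calculation runs in rising order of the barrier in electronic energy above the separated molecules at ωB97M-V/def2-TZVP//B3LYP-D3(BJ)/def2-SVP in the gas phase: the ethyl member, -2.9 kcal/mol, and the cyclopropyl member, -2.6 kcal/mol, and the methyl member, -2.6 kcal/mol, about the same; the hydrogen member, -0.8 kcal/mol. A minus sign here places the saddle point beneath the separated molecules. The span across the series comes to a range of 2.1 kcal/mol between the lowest and the highest value of the barrier in electronic energy above the separated molecules at ωB97M-V/def2-TZVP//B3LYP-D3(BJ)/def2-SVP in the gas phase in the series. The geometry method has a span of its own, a range of 2.6 kcal/mol between the lowest and the highest value of the barrier in electronic energy above the separated molecules at B3LYP-D3(BJ)/def2-SVP in the gas phase in the series.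

I go on with one quantity at a time. I take the energy of the whole step, from the two separate molecules to the ring. Does it go along with the barrier? For these four, in rising order of the reaction energy in electronic energy between the separate, relaxed molecules of the two sides at ωB97M-V/def2-TZVP//B3LYP-D3(BJ)/def2-SVP in the gas phase: the ethyl member, -72.3 kcal/mol, and the methyl member, -72.3 kcal/mol, about the same; the cyclopropyl member, -70.6 kcal/mol; the hydrogen member, -69.3 kcal/mol.

I keep that order in mind and turn to a different kind of quantity, the geometry at the saddle point. The new bonds are still open contacts there. How wide are the two gaps? At the methylene end, in rising order of the length of C3-C4 at the transition state: the hydrogen member, 2.19 Å; the cyclopropyl member, 2.26 Å, and the ethyl member, 2.27 Å, and the methyl member, 2.27 Å, about the same. At the nitrogen end, in rising order of the length of C5-N8 at the transition state: the hydrogen member, 2.62 Å; the cyclopropyl member, 2.69 Å, and the ethyl member, 2.71 Å, and the methyl member, 2.71 Å, about the same.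

A length is one measure. The other is the share of each bond's change already made at the saddle point, and for that I fix the yardstick: bond orders are Wiberg bond orders in the IAO basis, at B3LYP-D3(BJ)/def2-SVP. I begin with the overall position on the path: the transition state is early in all four members.

How far has each new bond come in each member? I go back to the cyclopropyl member, where I started: C3-C4 stands at 29% of its change in bond order at the transition state of the cyclopropyl member, and C5-N8 stands at 12% of its change in bond order. I set the two bonds of this member against each other: C3-C4 is further along than C5-N8 at the transition state of the cyclopropyl member.

Now the member that stood alone in my sorting. With hydrogen on C3, C3-C4 stands at 30% of its change in bond order at the transition state of the hydrogen member, and C5-N8 stands at 14% of its change in bond order.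

The two open chains remain. I take the single carbon on C3: C3-C4 stands at 24% of its change in bond order at the transition state of the methyl member, and C5-N8 stands at 11% of its change in bond order. Then I take the chain of two carbons: C3-C4 stands at 24% of its change in bond order at the transition state of the ethyl member, and C5-N8 stands at 11% of its change in bond order.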